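`O=Cc1ccc([C:5]#[N+:4][S-:2])cc1.Br[C:8]#[CH:9]>>O=Cc1ccc(-[c:5]2[n:4][s:2][cH:9][c:8]2Br)cc1`

`COCc1ccc([C:5]#[N+:4][S-:2])cc1.Br[C:8]#[CH:9]>>COCc1ccc(-[c:5]2[n:4][s:2][cH:9][c:8]2Br)cc1`

The pair shown is made of two reactions of a single class: each time, from left to right as drawn, a 1,3-dipolar cycloaddition of a nitrile sulfide to an alkyne.

One swap separates the two: the formyl member has a formyl group where the methoxymethyl member has a methoxymethyl group. Left-hand side, both members: two separate molecules. One is a para-disubstituted benzene carrying the varied group and the nitrile sulfide chain C5, N4, S2, with a triple bond at C5-N4, a formal plus on N4 and a formal minus on S2. The other is the small alkyne with its triple bond at C8-C9, bromine on C8 and hydrogen on C9. Right-hand side, both members: one neutral molecule with a new five-membered ring attached to the benzene ring. Reading round that ring gives C5, N4, S2, C9, C8 and back to C5. Two bonds form, C5-C8 and S2-C9; the left-hand side has neither. Both triple bonds are gone: C5-N4 and C8-C9 are ring bonds on the right-hand side, and the formal charges on N4 and S2 are gone too. The varied group stands on the benzene carbon para to the ring carbon that holds C5, on both sides of the reaction. So it sits on no atom whose bonds change and next to none: it is further off, with the benzene ring between it and C5.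

Lower means further towards the negative; at 1.0 kcal/mol or less apart, two reaction energies are too close to call; both reaction energies are defined alike: the difference between the separate, relaxed molecules of the two sides, with the left-hand side subtracted; neither the kind of energy nor the level changes: each number is an electronic reaction energy at B3LYP-D3(BJ)/def2-SVP; structures are not part of the comparison: reactants and products are the gas-phase ones in both media.

Taken in the gas phase, the reaction energy is -83.6 kcal/mol in the formyl member's case and -82.8 kcal/mol in the methoxymethyl member's; neither is named as the lower, since 0.8 kcal/mol is too close to call.

In a conductor-like polarizable continuum model of toluene the formyl member shows a reaction energy of -82.2 kcal/mol, the methoxymethyl member one of -81.1 kcal/mol, so that the formyl member lies 1.1 kcal/mol lower.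

The difference, the methoxymethyl member's reaction energy less the formyl member's, is what a formal exchange would cost or give: the methoxymethyl member's reaction forwards together with the formyl member's backwards.

On going from the gas phase to the conductor-like model of toluene the reaction energy of the formyl member shifts by +1.4 kcal/mol, the one of the methoxymethyl member by +1.7 kcal/mol; the difference reads +0.8 kcal/mol in the gas phase and +1.1 kcal/mol in the conductor-like model of toluene and so changes by 0.3 kcal/mol.

For this class the count runs over 363 pairs, which draw on 281 reactions: by size, reaction energies shift by 1.8 kcal/mol in the median and differences change by 0.2 kcal/mol; eight in ten differences change by no more than 0.6 kcal/mol; ranking is possible in the gas phase for 186 pairs: in the conductor-like model of toluene the ranking comes out the same in 176, opposite in none, too close to call in 10; the pairs counted for the class include this pair.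

Looking ahead to the next pair of this class, estimate the difference in the conductor-like model of toluene by the one in the gas phase; eight times out of ten the two lie within 0.6 kcal/mol; the lower member stays the lower in 176 of 186 pairs that can be ranked; a difference changes by 0.2 kcal/mol in the median, a reaction energy on its own shifts by 1.8 kcal/mol: at least twice as much; the 0.6 kcal/mol reflects how the differences scatter, not how accurate the continuum model is.

This pair's own difference changes by 0.3 kcal/mol between the two settings, within the rule's 0.6 kcal/mol; and a ranking is possible in the conductor-like model of toluene (the formyl member lower) but not in the gas phase.

How often such an estimate holds was counted on some computed cases of the class; for further cases it may hold less often.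

With the geometries unchanged, a better level, ωB97M-V/def2-TZVP, gives gas-phase reaction energies of -91.4 kcal/mol for the formyl member and -89.8 kcal/mol for the methoxymethyl member.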